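`C/[CH:2]=[CH:4]/C.N#Cc1cccc([C:1](=[O:9])[O:5][OH:7])c1`

What does exchanging the methyl group on C4 of the alkene for a cyanomethyl group do to the barrier and to the transition state of oxygen transfer from the peroxy acid? In `C/[CH:2]=[CH:4]/C.N#Cc1cccc([C:1](=[O:9])[O:5][OH:7])c1>>C[C@H:2]1[C@H:4](C)[O:7]1.N#Cc1cccc([C:1]([OH:9])=[O:5])c1` three bonds form, C2-O7, C4-O7 and H7-O9, and two break, O7-H7 and O7-O5. Alongside them, C2-C4 drops to a single bond, O5-C1 rises to a double bond and C1-O9 drops to a single bond. The cyanomethyl member starts from `C/[CH:2]=[CH:4]/CC#N` and meets the same peroxy acid, `N#Cc1cccc(C(=O)OO)c1`. The exchanged group stands on C4, an atom that gains a bond: its methylene carbon sits next to that reacting atom, and the cyano group is attached to that methylene carbon.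

Three things are open. How high is the barrier in each member? How far has each bond come at each transition state? Where does each step end?

What follows is electronic energy at ωB97M-V/def2-TZVP on geometries from B3LYP-D3(BJ)/def2-SVP in the gas phase, with each barrier counted from the separated molecules, wherever nothing else is named. In the calculation, from the methyl member to the cyanomethyl member the barrier in electronic energy above the separated molecules at ωB97M-V/def2-TZVP//B3LYP-D3(BJ)/def2-SVP in the gas phase goes up by 3.3 kcal/mol, from 18.1 kcal/mol to 21.4 kcal/mol.

By bond order is meant the Wiberg bond order in the IAO basis, by charge the IAO charge, at B3LYP-D3(BJ)/def2-SVP. As for the position along the path, the transition state is early in both members. Now the bonds one at a time. The bond at the exchanged position is C4-O7, on the carbon that carries the group. How does C4-O7 stand against the other bonds in the methyl member? C4-O7 and C2-O7 are about equally far along at the transition state of the methyl member, and at the transition state of the methyl member, C4-O7 is further along than O7-H7. Beside H7-O9, at the transition state of the methyl member, C4-O7 is further along than H7-O9. And with the cyanomethyl group on C4? At the transition state of the cyanomethyl member, C4-O7 is further along than O7-H7, and C4-O7 is further along than H7-O9 at the transition state of the cyanomethyl member.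

The next bond is C2-O7, on the alkene carbon that carries the unchanged methyl group. How does it compare with O7-H7, the bond that breaks at the transferred oxygen? At the transition state of the methyl member, O7-H7 is less advanced than C2-O7, and at the transition state of the cyanomethyl member, C2-O7 is further along than O7-H7.

Then O7-O5, the bond that ties the transferred oxygen to the acid. Where does it stand against H7-O9 and O7-H7? O7-O5 is further along than H7-O9 at the transition state of the methyl member, and O7-O5 is further along than O7-H7 at the transition state of the methyl member. On the cyanomethyl side, O7-O5 is further along than H7-O9 at the transition state of the cyanomethyl member, and at the transition state of the cyanomethyl member, O7-H7 is less advanced than O7-O5.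

Now the two members side by side. Across the reacting atoms, the two members are about the same in the share of its change in bond order that C2-O7 has made, the share of its change in bond order that C4-O7 has made, the share of its change in bond order that H7-O9 has made, the share of its change in bond order that O7-H7 has made, the share of its change in bond order that O7-O5 has made, the charge on C4, the charge on O7, the charge on H7, the charge on O5 and the charge on O9, all at the transition state. The charge on C2 remains to be read. At that alkene carbon, the charge on C2 at the transition state of the methyl member, -0.04 e, is more negative than that at the transition state of the cyanomethyl member, -0.01 e.

Where does the step end? By the calculation, the reaction energy in electronic energy between the separate, relaxed molecules of the two sides at ωB97M-V/def2-TZVP//B3LYP-D3(BJ)/def2-SVP in the gas phase for the methyl member, -53.8 kcal/mol, and that for the cyanomethyl member, -52.8 kcal/mol, are about the same. Finally, the barrier in electronic energy above the separated molecules at B3LYP-D3(BJ)/def2-SVP in the gas phase for the cyanomethyl member, 10.5 kcal/mol, is higher than that for the methyl member, 7.8 kcal/mol.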